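What can be read off the drawings before any energy is asked for? In the diene `Cl[C:1]1=[CH:9][CH:6]=[CH:8]C1` a chlorine sits on C1, one end of the four-carbon unit C1, C9, C6, C8, and a methylene group ties C1 to C8 in a five-membered ring. In `N#C/[CH:7]=[CH:5]/Cl` the cyano group stands on C7 and a chlorine on C5. C1-C5 forms and C8-C7 forms, C9-C6 rises to a double bond, C1-C9, C6-C8 and C7-C5 drop to single bonds, and the product `N#C[C@@H:7]1[C@H:8]2[CH:6]=[CH:9][C@:1](Cl)(C2)[C@H:5]1Cl` carries chlorines on the neighbouring carbons C1 and C5. At the saddle point the reacting atoms make a ring of six, in the exo shape.

How high would one put the climb from this alone? The forecaster reasoned that the cyano group pulls electron density out of the alkene and should bring the barrier below that of a plain alkene. It thought that the two chlorines, meeting on adjacent carbons, would push the barrier back up. For the reaction energy the forecaster argued that trading two pi bonds for two sigma bonds should release much energy, but that the bicyclic frame, the lost conjugation of the cyano group and the vicinal chlorines would take some of it back.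

Any number needs its convention stated: what follows is electronic energy at ωB97M-V/def2-TZVP on geometries from B3LYP-D3(BJ)/def2-SVP in the gas phase wherever nothing else is named, with each barrier counted from the separated molecules. The optimised structures yield a barrier of 15.5 kcal/mol in electronic energy above the separated molecules at ωB97M-V/def2-TZVP//B3LYP-D3(BJ)/def2-SVP in the gas phase. The blind forecast of 18.5 kcal/mol for the barrier in electronic energy above the separated molecules at ωB97M-V/def2-TZVP//B3LYP-D3(BJ)/def2-SVP in the gas phase came out 3.0 kcal/mol too high. Across the whole step the calculation finds a -32.4 kcal/mol reaction energy in electronic energy between the separate, relaxed molecules of the two sides at ωB97M-V/def2-TZVP//B3LYP-D3(BJ)/def2-SVP in the gas phase. On that quantity, the blind forecast of -29.0 kcal/mol for the reaction energy in electronic energy between the separate, relaxed molecules of the two sides at ωB97M-V/def2-TZVP//B3LYP-D3(BJ)/def2-SVP in the gas phase came out 3.4 kcal/mol too high.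

Is this the only barrier one may quote? Next in kind, going from electronic energy to electronic energy with zero-point energy at B3LYP-D3(BJ)/def2-SVP in the gas phase raises the barrier, counted from the separated molecules, by 1.7 kcal/mol. The enthalpy of activation is the difference in enthalpy between the saddle point and the starting molecules, thermal energy of motion included. For it the same saddle point has a barrier of 16.5 kcal/mol in enthalpy above the separated molecules at ωB97M-V/def2-TZVP//B3LYP-D3(BJ)/def2-SVP in the gas phase. With free energy comes a barrier of 30.7 kcal/mol in free energy (harmonic, 1 atm) above the separated molecules at ωB97M-V/def2-TZVP//B3LYP-D3(BJ)/def2-SVP in the gas phase. Treating the low modes differently leaves a barrier of 31.0 kcal/mol in free energy (low modes after Grimme, 1 atm) above the separated molecules at ωB97M-V/def2-TZVP//B3LYP-D3(BJ)/def2-SVP in the gas phase, and the other standard state leaves a barrier of 28.8 kcal/mol in free energy (harmonic, 1 M) above the separated molecules at ωB97M-V/def2-TZVP//B3LYP-D3(BJ)/def2-SVP in the gas phase.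

What does the level of theory do? On the geometries optimised at B3LYP-D3(BJ)/def2-SVP, the saddle point's and those of the minima on both sides, the barrier in electronic energy above the separated molecules in the gas phase comes to 10.3 kcal/mol at B3LYP-D3(BJ)/def2-SVP, 9.8 kcal/mol at B3LYP-D3(BJ)/6-31G(d), 15.8 kcal/mol at ωB97X-D/6-311+G(d,p), 15.1 kcal/mol at ωB97X-D/def2-SVP and 15.5 kcal/mol at ωB97M-V/def2-TZVP. Against the geometry's own level, going from B3LYP-D3(BJ)/def2-SVP to ωB97X-D/6-311+G(d,p)//B3LYP-D3(BJ)/def2-SVP, in electronic energy in the gas phase, raises the barrier, counted from the separated molecules, by 5.5 kcal/mol. And the medium? Going from the gas phase to the SMD (solvation model based on density) continuum model of acetonitrile at B3LYP-D3(BJ)/def2-SVP, in electronic energy, moves the barrier, counted from the separated molecules, by 0.5 kcal/mol, which counts as about the same. In the other solvent, going from the gas phase to the SMD (solvation model based on density) continuum model of toluene at B3LYP-D3(BJ)/def2-SVP, in electronic energy, raises the barrier, counted from the separated molecules, by 1.1 kcal/mol.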